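Two new bonds have to be made in `C1CC([C:8]#[N+:2][S-:1])C1.CS[CH:4]=[CH2:6]>>CS[C@@H:4]1[C:8](C2CCC2)=[N:2][S:1][CH2:6]1`: C8-C4 and S1-C6. Nothing is drawn as broken outright. C4-C6 drops to a single bond, and C8-N2, drawn triple on the left, is drawn double on the right.

As drawn, from left to right, this step is a 1,3-dipolar cycloaddition of a nitrile sulfide to an alkene.

In `[S-:1][N+:2]#[C:8]C1CCC1` the atoms C8, N2 and S1 stand in a row, with a formal plus on N2 and a formal minus on S1, and C8 carries a cyclobutyl group. In `[CH2:6]=[CH:4]SC` C4 carries the methylthio group and C6 is the bare methylene end of the double bond. The two ends of the three-atom row join the two carbons of the double bond, so a ring closes. C8 forms its new bond to the carbon with the methylthio group, and S1 forms its new bond to the methylene end. The product `CS[C@H]1CSN=C1C1CCC1` has a five-membered ring holding one sulfur, one nitrogen and three carbons. The methylthio group stays on its carbon, now a stereocentre, and the cyclobutyl group stays on the carbon that is double-bonded to nitrogen.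

What I want to know is how high the climb is, where its top lies, and how the two new bonds change relative to each other. Energies and bond orders need a footing. Unless something else is named, an energy here is an electronic energy at B3LYP-D3(BJ)/def2-SVP in the gas phase, and a barrier is counted from the complex of the two partners. Bond orders are Wiberg bond orders in the IAO basis.

C8-C4 and S1-C6 are the two to watch along the path. 1% into the stretch of the path in which the bonds change, the electronic energy at B3LYP-D3(BJ)/def2-SVP in the gas phase stands at 7.4 kcal/mol above the complex of the two partners; C8-C4 is 2.70 Å long (bond order 0.04), S1-C6 is 2.98 Å long (0.06).

Where does the transition state lie? The transition state comes at 39% of the stretch of the path in which the bonds change, and judged by how far the bond changes have come, the transition state is early.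

How high is that top? The calculation gives a barrier of 14.9 kcal/mol in electronic energy above the complex of the two partners at B3LYP-D3(BJ)/def2-SVP in the gas phase. Beside it stands a barrier of 17.9 kcal/mol in electronic energy above the complex of the two partners at ωB97M-V/def2-TZVP//B3LYP-D3(BJ)/def2-SVP in the gas phase.

Which of C8-C4 and S1-C6 has come further at the transition state? At the transition state, S1-C6 and C8-C4 are about equally far along.

Do the two new bonds change together or one after the other? Along the path the bonds change in one stage. C8-C4 reaches half of its change at 52% of the stretch of the path in which the bonds change, and S1-C6 reaches half of its change at 53% of that stretch.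

Back to the atoms: C8, C4, S1 and C6 are again the ones to read. 75% into the stretch of the path in which the bonds change, the electronic energy at B3LYP-D3(BJ)/def2-SVP in the gas phase stands at 3.8 kcal/mol below the complex of the two partners; C8-C4 is 1.73 Å long (bond order 0.83), S1-C6 is 2.39 Å long (0.75). The point at 75% of that stretch is not the path's end: its energy stands 30.3 kcal/mol above the minimum at the product end of the path. The calculation finds a reaction energy in electronic energy between the minima at the two ends of the path at B3LYP-D3(BJ)/def2-SVP in the gas phase that comes to -34.1 kcal/mol. B3LYP-D3(BJ)/def2-SVP puts this step's reaction energy too high: on the same geometries ωB97M-V/def2-TZVP gives -41.9 kcal/mol.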